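Which bonds are made and broken in the step `CCc1cc[c:4]([O:3]/[C:2](C(F)(F)F)=[N:9]/C)cc1>>CCc1cc[c:4]([N:9](C)[C:2](C(F)(F)F)=[O:3])cc1`, and what does each reacting atom bear on either side of the arrow? As drawn, from left to right, this step is a Chapman rearrangement. The bond to be made is C4-N9 and the bond to be broken is C4-O3; in the same step O3-C2 rises to a double bond and C2-N9 drops to a single bond. The reactant `CCc1cc[c:4]([O:3]/[C:2](=[N:9]/C)C(F)(F)F)cc1` is a neutral aryl imidate, with no formal charge on any atom. Its benzene ring has six carbon atoms. C4 is the ring carbon that bears O3, and the ring carbon opposite C4 bears an ethyl group; the four ring carbons between these two each bear one hydrogen atom. O3 has two neighbours, C4 and C2. C2 bears O3, N9 and a trifluoromethyl group, and its double bond is to N9. N9 is bonded to C2 and to a methyl group, and it has no bond to the ring in the reactant. O3 and N9 are both joined to C2, so C4 and N9 stand three bonds apart, along the chain C4, O3, C2, N9. None of the bonds to the ethyl group, the methyl group or the trifluoromethyl group changes. The product `CCc1cc[c:4]([N:9](C)[C:2](=[O:3])C(F)(F)F)cc1` is an amide: the new bond C4-N9 gives N9 the ring, the methyl group and C2 as its neighbours, and the double bond to C2 leaves O3 with C2 as its sole neighbour. Counted from the reactant at its lowest located minimum; in this class one molecule passes through the saddle point; all at B3LYP-D3(BJ)/def2-SVP in the gas phase, the geometries and harmonic frequencies too. The energy that vibrations keep at absolute zero, the zero-point energy, differs between starting point and saddle point: that difference is added. In electronic energy 44.2 kcal/mol, with zero-point energy 42.5 kcal/mol: this reaction's correction comes to -1.7 kcal/mol. In the 127 reactions counted for this class the median correction is -1.7 kcal/mol, four in five from -1.9 kcal/mol to -1.4 kcal/mol. For a further reaction of the class: its electronic barrier less 1.7 kcal/mol, margin 0.3 kcal/mol: enough in at least four of five counted reactions. 44.2 kcal/mol less 1.7 kcal/mol leaves 42.5 kcal/mol; computed: 42.5 kcal/mol; the gap, 0.0 kcal/mol, lies inside the margin.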